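The path starts from a sulfine and an alkene, and the step as drawn is `Clc1cccc(/[CH:2]=[S+:1]/[O-:7])c1.CS[CH:9]=[CH2:3]>>CS[C@@H:9]1[C@@H:2](c2cccc(Cl)c2)[S:1][O:7][CH2:3]1`. The step drawn here, read from left to right, is a 1,3-dipolar cycloaddition of a sulfine (a thiocarbonyl oxide) to an alkene.

On the sulfine side, C2 carries the chlorophenyl group and a hydrogen and is doubly bonded to S1. S1 in turn carries O7, and the drawing puts a positive formal charge on S1 and a negative one on O7. The unit C2, S1, O7 therefore has C2 and O7 as its two ends, with S1 in the middle. On the alkene side, C9 carries the methylthio group and is doubly bonded to C3, a methylene end.

The drawn product has a five-membered ring and no formal charges. Going round that ring, the atoms are C9, C2, S1, O7 and C3. The chlorophenyl group stays on C2 and the methylthio group stays on C9, and both of these carbons are stereocentres in the drawing. Two bonds form: C2-C9, between the two substituted carbons, and O7-C3, between the oxygen and the methylene carbon. C2-S1 and C9-C3 each drop to a single bond. O7-S1 is drawn single on both sides.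

The transition state in the calculation is exo, with the methylthio group as the reference group on the alkene, and its reacting atoms form a ring of five atoms.

Throughout, the level is B3LYP-D3(BJ)/def2-SVP in the gas phase and the energies are given in electronic energy, unless something else is named; a barrier is counted from the complex of the two partners. Bond orders are Wiberg bond orders in the IAO basis.

The atoms to watch are C2 with C9 and O7 with C3: at 2% of the stretch of the path in which the bonds change the electronic energy at B3LYP-D3(BJ)/def2-SVP in the gas phase is 9.6 kcal/mol above the complex of the two partners, with C2-C9 at 2.72 Å (bond order 0.05), O7-C3 at 2.49 Å (0.07).

Where does the transition state lie? The transition state lies at 47% of the stretch of the path in which the bonds change.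

How high does it stand? The calculation gives a barrier in electronic energy above the complex of the two partners at B3LYP-D3(BJ)/def2-SVP in the gas phase that comes to 20.6 kcal/mol. Beside it stands a barrier in electronic energy above the complex of the two partners at ωB97M-V/def2-TZVP//B3LYP-D3(BJ)/def2-SVP in the gas phase that comes to 28.3 kcal/mol. The path has a single stage.

How far have the two forming bonds come there? The two forming bonds have made 38% of their change in bond order at the transition state, on average: by that measure (under 40% early, over 60% late) it is early; where it lies on the way, in per cent of the stretch, is another measure.

The atoms to read at that point are again C2, C9, O7 and C3: at 47% of the stretch of the path in which the bonds change the electronic energy at B3LYP-D3(BJ)/def2-SVP in the gas phase is 20.6 kcal/mol above the complex of the two partners, with C2-C9 at 2.32 Å (bond order 0.33), O7-C3 at 1.99 Å (0.42). The point at 47% of that stretch is not the path's end: its energy stands 48.5 kcal/mol above the minimum at the product end of the path. The calculation finds a -27.9 kcal/mol reaction energy in electronic energy between the minima at the two ends of the path at B3LYP-D3(BJ)/def2-SVP in the gas phase.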